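Question: how does `[H]/N=C(\C)NCC` split into `C=C` and `[H]/N=C(/C)N`, along what path, and how high is the climb?

Start with the groups as drawn in `[H]/[N:4]=[C:5](\C)[NH:1][CH2:3][CH3:7]`. The central carbon C5 carries a methyl group, a double bond to the imine nitrogen N4 and a single bond to the amine nitrogen N1. N1 bears an ethyl group: the methylene carbon C3 is attached to N1, and the terminal carbon C7 is attached to C3 and holds the hydrogen H7. Nothing but hydrogen sits on C3 and C7 besides these links. To reach the products, N4-H7 forms, C7-H7 breaks and C3-N1 breaks. C3-C7 rises to a double bond and leaves as ethylene. N1-C5 rises to a double bond, and C5-N4 drops to a single bond. The reacting atoms form a ring of six atoms at the transition state.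

What would one expect from the structures alone? The forecaster reasoned that three electron pairs shift around this closed loop, so the path should run through one transition state in a single continuous stage. The forecaster judged that the carbon-nitrogen single bond to be cut is strong, and that the hydrogen on the terminal carbon has no acidifying help. The forecaster thought that the imine nitrogen is a reasonably good acceptor of hydrogen, and that the amidine unit would keep its conjugation throughout. From this balance a costly step was expected, with nothing in the molecule that should ease it. The forecaster argued that the light hydrogen would move first, so that N4-H7 would change before C3-N1, which should have to stretch a long way. The forecaster assumed that the bond breaking would be offset by the release of ethylene, so the transition state should sit midway.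

Now along the path. Two conventions come in here: what follows is electronic energy at B3LYP-D3(BJ)/def2-SVP in the gas phase wherever nothing else is named, with each barrier counted from the minimum at the reactant end of the path, and the bond orders are of Wiberg's kind, in the IAO basis. Near the reactant end the thing to look at is how close H7 stands to N4 while it is still attached to C7: at 3% of the stretch of the path in which the bonds change the electronic energy at B3LYP-D3(BJ)/def2-SVP in the gas phase is 19.6 kcal/mol above the minimum at the reactant end of the path, with N4-H7 at 1.94 Å (bond order 0.05), C7-H7 at 1.09 Å (0.91), C3-N1 at 1.55 Å (0.95). As for the top of the climb, the transition state comes at 56% of the stretch of the path in which the bonds change. The calculation finds a 55.5 kcal/mol barrier in electronic energy above the minimum at the reactant end of the path at B3LYP-D3(BJ)/def2-SVP in the gas phase. On the same geometry the second method gives a 58.4 kcal/mol barrier in electronic energy above the minimum at the reactant end of the path at ωB97M-V/def2-TZVP//B3LYP-D3(BJ)/def2-SVP in the gas phase. On the height, the blind forecast of 43.0 kcal/mol for the barrier in electronic energy above the minimum at the reactant end of the path at B3LYP-D3(BJ)/def2-SVP in the gas phase was 12.5 kcal/mol too low. The blind forecast that the transition state would be central holds: judged by how far the bond changes have come, the transition state is central.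

Beyond the top, look at where H7 now sits and at the gap between C3 and N1: at 76% of the stretch of the path in which the bonds change the electronic energy at B3LYP-D3(BJ)/def2-SVP in the gas phase is 45.1 kcal/mol above the minimum at the reactant end of the path, with N4-H7 at 1.06 Å (bond order 0.79), C7-H7 at 1.80 Å (0.11), C3-N1 at 2.14 Å (0.20). Do the hydrogen transfer and the carbon-nitrogen cleavage come one after the other? The blind forecast that N4-H7 would change before C3-N1 along the path stays open: the calculation does not settle it. Regarding the number of stages, the forecast that the path would run in one stage holds: the path has a single stage.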